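The ester `CCOC(=O)[C:5]([O:2][CH2:6][CH:3]=[CH2:4])=[CH2:7]` and the ether `CC[C:5]([O:2][CH2:6][CH:3]=[CH2:4])=[CH2:7]` share one skeleton: O2 links an allyl chain to C5, and C5 carries the methylene carbon C7. The remaining group on C5 differs: ethoxycarbonyl in the first molecule, ethyl in the second. The reaction as drawn for the ethoxycarbonyl member is `CCOC(=O)[C:5]([O:2][CH2:6][CH:3]=[CH2:4])=[CH2:7]>>CCOC(=O)[C:5](=[O:2])[CH2:7][CH2:4][CH:3]=[CH2:6]`. C7-C4 forms, O2-C6 breaks, C5-C7 and C3-C4 drop to single bonds, and C3-C6 and C5-O2 rise to double bonds. C5 itself neither forms nor breaks a bond. It is the neighbour of O2 and of C7, the atoms that do, and the varied group sits directly on it.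

The forecaster reasoned that an ester group on C5 would be conjugated with the developing carbonyl and would spread charge or spin at C5. The forecaster argued that the ester group would weaken the enol ether of the reactant by drawing electron density away from it. The forecaster thought that an ethyl group would offer the transition state only weak donation. The forecaster expected the ethoxycarbonyl member to have the lower barrier. The forecaster guessed a definite size for the gap as well.

Barriers are counted from the reactant at its lowest located minimum; unless something else is named they are given in electronic energy, in the gas phase, at ωB97M-V/def2-TZVP//B3LYP-D3(BJ)/def2-SVP. On the order of the two members, the blind forecast that the ethoxycarbonyl member would have the lower barrier holds: the barrier in electronic energy above the reactant at its lowest located minimum at ωB97M-V/def2-TZVP//B3LYP-D3(BJ)/def2-SVP in the gas phase for the ethoxycarbonyl member, 29.7 kcal/mol, is lower than that for the ethyl member, 32.5 kcal/mol. The blind forecast of 3.0 kcal/mol for the gap by which the ethoxycarbonyl member would lie below the other, both barriers taken in electronic energy above the reactant at its lowest located minimum at ωB97M-V/def2-TZVP//B3LYP-D3(BJ)/def2-SVP in the gas phase, came out 0.2 kcal/mol too large, which counts as a hit. In the calculation, the barrier in electronic energy above the reactant at its lowest located minimum at ωB97M-V/def2-TZVP//B3LYP-D3(BJ)/def2-SVP in the gas phase of the ethoxycarbonyl member lies 2.8 kcal/mol below that of the ethyl member.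

At the transition state, the bond to look at next is the forming one at C7, beside the varied carbon. C7-C4 at the transition state of the ethyl member, 2.33 Å, is longer than that bond at the transition state of the ethoxycarbonyl member, 2.29 Å. The breaking bond at O2, on the other side of C5, comes up next, along with the progress of both bonds. Here, by bond order is meant the Wiberg bond order in the IAO basis, at B3LYP-D3(BJ)/def2-SVP. The two members are about the same in the O2-C6 distance, the mean share of their change in bond order that the two forming and breaking bonds have made and the synchronicity, all at the transition state. Within the ethyl member, O2-C6 is further along than C7-C4 at the transition state of the ethyl member. The transition state is central in both members. At the end of the step, the reaction energy in electronic energy between the separate, relaxed molecules of the two sides at ωB97M-V/def2-TZVP//B3LYP-D3(BJ)/def2-SVP in the gas phase for the ethoxycarbonyl member, -16.4 kcal/mol, is higher than that for the ethyl member, -20.4 kcal/mol. The barrier in electronic energy above the reactant at its lowest located minimum at B3LYP-D3(BJ)/def2-SVP in the gas phase for the ethyl member, 27.7 kcal/mol, is higher than that for the ethoxycarbonyl member, 25.2 kcal/mol.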